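`O=C[CH:3]=[CH2:5].C=[CH:1][CH3:7]`

The bonds of this step change inside a ring of six reacting atoms at the saddle point: C1, H1, C3, C5, H7 and C7. The reaction as drawn is `O=C[CH:3]=[CH2:5].C=[CH:1][CH3:7]>>C=[C:1]=[CH2:7].O=C[CH2:3][CH3:5]`. The bonds that change in this step: two carbon-hydrogen bonds form, two carbon-hydrogen bonds break, a carbon-carbon single bond becomes a double bond and a carbon-carbon double bond becomes a single bond; the members of its class, steps that start from two molecules, drawn from a public data set and recomputed here, share this pattern. Membership goes by the changing bonds and by which of them share an atom, not by what else the molecules bear; the largest member has 10 non-hydrogen atoms. One molecule is acrolein, `[CH2:5]=[CH:3]C=O`, a three-carbon aldehyde with a carbon-carbon double bond between C3 and C5. C3 carries the aldehyde group and one hydrogen, and C5 is the methylene end of the alkene. The other molecule is propene, `C=[CH:1][CH3:7]`. Its C1 carries H1 and a double bond to an unlabelled methylene carbon, and its C7 is the methyl carbon, with H7 among its three hydrogens. On the propene side, C1-H1 breaks and C7-H7 breaks. On the acrolein side, H1-C3 forms and H7-C5 forms. C7-C1 rises to a double bond, and C3-C5 drops to a single bond. The products are allene, `C=[C:1]=[CH2:7]`, whose C1 now bears two double bonds and no hydrogen, and propanal, `[CH3:5][CH2:3]C=O`, with C3 a methylene carbon beside the aldehyde group and C5 a methyl carbon. In this class two molecules meet at the saddle point; level, geometries and harmonic frequencies: B3LYP-D3(BJ)/def2-SVP, gas phase; both barriers count from the separated molecules. A barrier with zero-point energy is the electronic barrier plus the change in the energy that vibrations retain at absolute zero. This step's barrier: 48.4 kcal/mol in electronic energy, 45.1 kcal/mol with zero-point energy; the correction is -3.3 kcal/mol. The class is counted over 74 steps: their median correction is -3.3 kcal/mol, and four in five of them fall between -4.0 kcal/mol and -2.7 kcal/mol; the step told here lies inside that range. With 3.3 kcal/mol taken off, the electronic barrier met the barrier with zero-point energy within 0.7 kcal/mol in at least four of five counted steps; the same serves for a further step of the class. 48.4 kcal/mol less 3.3 kcal/mol leaves 45.1 kcal/mol; computed: 45.1 kcal/mol; the gap, 0.0 kcal/mol, lies inside the margin.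

How often such an estimate holds was counted on some computed cases of the class; for further cases it may hold less often.

This step's electronic barrier is better taken from ωB97M-V/def2-TZVP, which on the same geometries gives 58.0 kcal/mol.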